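What is the barrier of the step `COC[CH:2]=[CH2:8].N#Cc1cccc([C:5](=[O:1])[O:6][OH:10])c1>>COC[C@@H:2]1[CH2:8][O:10]1.N#Cc1cccc([C:5]([OH:1])=[O:6])c1`, and how does the number vary with the kind of energy and with the starting point of the count?

On the alkene, C2 carries a methoxymethyl group and C8 is a methylene end, and the ether oxygen stands one carbon away from C2. In the peracid, C5 bears the carbonyl oxygen O1 and the peroxide oxygen O6, O6 is joined to O10, and O10 carries H10. A cyano group sits meta to C5 on the benzene ring. The drawing asks for these changes: C8-O10 and C2-O10 form, which closes a three-membered ring, while O10-O6 and O10-H10 break and H10-O1 forms. C8-C2 drops to a single bond, C5-O1 drops to a single bond, and O6-C5 rises to a double bond, which leaves a carboxylic acid.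

The step drawn here, read from left to right, is an epoxidation of an alkene by a peracid (the Prilezhaev reaction).

The forecaster reasoned that the ether oxygen would make the alkene a slightly poorer nucleophile than a plain terminal alkene. It reasoned that the cyano group would make O10 more electrophilic and the peracid somewhat more reactive. The forecaster concluded that these effects would roughly cancel and that the barrier would be an ordinary one for a monosubstituted alkene. The forecaster reasoned that giving up the weak oxygen-oxygen bond and the carbon-carbon pi bond for two strong carbon-oxygen bonds would make the step strongly exothermic. It expected the three-membered ring to temper this only modestly and the remote substituents to matter little.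

What follows is electronic energy at ωB97M-V/def2-TZVP on geometries from B3LYP-D3(BJ)/def2-SVP in the gas phase wherever nothing else is named, with each barrier counted from the separated molecules.

The calculation arrives at a barrier in electronic energy above the separated molecules at ωB97M-V/def2-TZVP//B3LYP-D3(BJ)/def2-SVP in the gas phase that comes to 21.5 kcal/mol. On the height of the saddle point, the blind forecast of 15.5 kcal/mol for the barrier in electronic energy above the separated molecules at ωB97M-V/def2-TZVP//B3LYP-D3(BJ)/def2-SVP in the gas phase came out 6.0 kcal/mol too low.

Next comes a barrier in electronic energy with zero-point energy above the separated molecules at ωB97M-V/def2-TZVP//B3LYP-D3(BJ)/def2-SVP in the gas phase that comes to 21.7 kcal/mol. The enthalpy of activation is the heat content of the saddle point minus that of the starting molecules, with zero-point and thermal energy included. On that footing the step has a barrier in enthalpy above the separated molecules at ωB97M-V/def2-TZVP//B3LYP-D3(BJ)/def2-SVP in the gas phase that comes to 21.5 kcal/mol. The free-energy ledger opens with a barrier in free energy (harmonic, 1 atm) above the separated molecules at ωB97M-V/def2-TZVP//B3LYP-D3(BJ)/def2-SVP in the gas phase that comes to 33.6 kcal/mol. Treating the low modes after Grimme gives a barrier in free energy (low modes after Grimme, 1 atm) above the separated molecules at ωB97M-V/def2-TZVP//B3LYP-D3(BJ)/def2-SVP in the gas phase that comes to 35.0 kcal/mol. The other standard state brings a barrier in free energy (harmonic, 1 M) above the separated molecules at ωB97M-V/def2-TZVP//B3LYP-D3(BJ)/def2-SVP in the gas phase that comes to 31.7 kcal/mol, alongside a barrier in free energy (low modes after Grimme, 1 M) above the separated molecules at ωB97M-V/def2-TZVP//B3LYP-D3(BJ)/def2-SVP in the gas phase that comes to 33.1 kcal/mol.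

All of these count from the separated molecules. The other zero is the complex of the two partners, the minimum at the reactant end of the path. From that complex the calculation reaches a barrier in electronic energy above the complex of the two partners at ωB97M-V/def2-TZVP//B3LYP-D3(BJ)/def2-SVP in the gas phase that comes to 25.6 kcal/mol. The free-energy count from the same zero stands at a barrier in free energy (harmonic, 1 M) above the complex of the two partners at ωB97M-V/def2-TZVP//B3LYP-D3(BJ)/def2-SVP in the gas phase that comes to 26.7 kcal/mol. For the distance between the two zeros, counted from the complex of the two partners the barrier in electronic energy at B3LYP-D3(BJ)/def2-SVP in the gas phase is 7.0 kcal/mol higher than counted from the separated molecules. One caution: in a basis of this size each partner borrows the other's basis functions once the two are close, which lowers the complex and the transition state by a few kcal/mol against the separated molecules (basis-set superposition).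

Where does the step lead? The path carries a reaction energy of -56.3 kcal/mol in electronic energy between the minima at the two ends of the path at ωB97M-V/def2-TZVP//B3LYP-D3(BJ)/def2-SVP in the gas phase. It also carries a reaction energy of -55.9 kcal/mol in electronic energy between the minima at the two ends of the path at B3LYP-D3(BJ)/def2-SVP in the gas phase. The step shows a reaction energy of -51.4 kcal/mol in electronic energy between the separate, relaxed molecules of the two sides at ωB97M-V/def2-TZVP//B3LYP-D3(BJ)/def2-SVP in the gas phase. The blind forecast of -55.0 kcal/mol for the reaction energy in electronic energy between the separate, relaxed molecules of the two sides at ωB97M-V/def2-TZVP//B3LYP-D3(BJ)/def2-SVP in the gas phase came out 3.6 kcal/mol too low.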